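`FC(F)[C:9]#[N+:8][S-:4].CO[C:7]1=[CH:2]CCC1=O>>CO[C@:7]12C(=O)CC[C@H:2]1[S:4][N:8]=[C:9]2C(F)F`

`[CH:9]#[N+:8][S-:4].CO[C:7]1=[CH:2]CCC1=O>>CO[C@:7]12C(=O)CC[C@H:2]1[S:4][N:8]=[CH:9]2`

Read from left to right, both reactions drawn here are of one class: each is a 1,3-dipolar cycloaddition of a nitrile sulfide to an alkene.

The difluoromethyl member and the hydrogen member share one alkene: a cyclopentenone, a five-membered ring ketone with a methoxy group on one alkene carbon. That carbon is C7, bonded directly to the carbonyl carbon; the other alkene carbon, C2, bears one hydrogen. The second partner is a chain of three atoms, C9, N8 and S4, drawn with a carbon-nitrogen triple bond, a positive charge on N8 and a negative charge on S4. In each reaction two bonds form: C9-C7 and S4-C2. C7-C2 drops to a single bond, and C9-N8, triple in the nitrile sulfide, is a double bond in the product. N8 stays joined to S4. The one group that is changed stands on C9, an atom that forms a new bond: the difluoromethyl member has a difluoromethyl group there, the hydrogen member a hydrogen atom. Each product is a bicycle of two five-membered rings sharing one bond. The new ring runs through S4, N8, C9, C7 and C2. The shared bond is C7-C2, with the methoxy group on C7 and one hydrogen on C2, and the ketone stays intact.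

No structure is optimised anew in the solvent model: the geometries are the gas-phase ones; the barriers are given in electronic energy, all of them at B3LYP-D3(BJ)/def2-SVP; both members' barriers are counted from the separated molecules; gaps of 1.0 kcal/mol or less are left uncalled. The difluoromethyl member comes to a barrier of 2.1 kcal/mol in the gas phase, the hydrogen member to one of 6.5 kcal/mol; between the two lies a gap of 4.4 kcal/mol, the difluoromethyl member being the lower. In a conductor-like polarizable continuum model of acetonitrile the calculation gives 7.4 kcal/mol for the difluoromethyl member and 11.8 kcal/mol for the hydrogen member: the difluoromethyl member has the lower barrier, by 4.4 kcal/mol. The difluoromethyl member's barrier moves by +5.3 kcal/mol from the gas phase to the conductor-like model of acetonitrile, the hydrogen member's by +5.3 kcal/mol; the gap, the hydrogen member's barrier less the difluoromethyl member's, stays at +4.4 kcal/mol: unchanged to the tenth. Taking the counted pairs of the class together, 522 pairs of 364 reactions, the sizes of the moves have these medians: 2.9 kcal/mol for a barrier, 0.6 kcal/mol for a gap; for eight of ten gaps the move is 1.2 kcal/mol or less; among the 284 pairs with a called gap in the gas phase the order is the same in the conductor-like model of acetonitrile for 235, the other way round for 1 and too close to call for 48; this pair is one of those counted. When a further pair of the class is taken up, the estimate of the gap in the conductor-like model of acetonitrile is the gap in the gas phase, to within 1.2 kcal/mol in eight cases of ten; a barrier by itself moves by 2.9 kcal/mol in the median, at least twice as far as a gap (0.6 kcal/mol); the 1.2 kcal/mol comes from the spread of the gaps' moves and says nothing of the error of the continuum model. Worked on this pair: a move of 0.0 kcal/mol, within the allowance of 1.2 kcal/mol; the order of the two holds, with the difluoromethyl member the lower in the gas phase as in the conductor-like model of acetonitrile.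

How often such an estimate holds was counted on some computed cases of the class; for further cases it may hold less often.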